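At the reactant end of the path stand two molecules, and the reaction as drawn is `[NH2:5][CH:10]1[CH2:3][CH:4]1[CH3:9].O=[C:8]=[O:7]>>O=[C:8]([OH:7])[CH3:9].[H]/[N:5]=[CH:10]/[CH:4]=[CH2:3]`. One is a cyclopropane: C10, C3 and C4 make up the three-membered ring, C10 carries the amino nitrogen N5 with its hydrogen H5, and C4 carries the methyl carbon C9. The other is carbon dioxide, with C8 at its centre and O7 as one of its two oxygens. The products fix what must change. On the right of the arrow stands acetic acid, in which C9 is bonded to C8 and the former H5 to O7. C9-C8 and O7-H5 are therefore the two new bonds. Beside the acid stands a four-atom chain, N5, C10, C4 and C3, the remains of the ring and its nitrogen. Three bonds break: C9-C4, C10-C3 and H5-N5. The break of C10-C3 opens the ring. C10-N5 and C4-C3 rise to double bonds, and C8-O7 drops to a single bond.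

Five bonds thus form or break in one reaction step, and what is open can be put plainly. How high does the path climb? Where on it does the transition state lie? And do these bonds change together or one after the other?

For the numbers that answer these questions, two conventions apply. Energies are given in electronic energy at B3LYP-D3(BJ)/def2-SVP in the gas phase, unless something else is named, and a barrier is counted from the complex of the two partners. Bond orders are Wiberg bond orders in the IAO basis and charges are IAO charges.

Along the stretch in which the bonds change, the place to begin is the ring. There C10-C3 and C9-C4 are the bonds to read, with H5-N5 beside them, while the distances C9-C8 and O7-H5 run across to carbon dioxide. 26% into the stretch of the path in which the bonds change, the electronic energy at B3LYP-D3(BJ)/def2-SVP in the gas phase stands at 58.8 kcal/mol above the complex of the two partners; C9-C8 is 2.57 Å long (bond order 0.02), O7-H5 is 1.86 Å long (0.05), C9-C4 is 1.80 Å long (0.87), C10-C3 is 2.11 Å long (0.58), H5-N5 is 1.01 Å long (0.86).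

Next come the two new contacts to carbon dioxide: how far have C9 and C8, and O7 and H5, come towards each other at the summit? At the transition state the reacting atoms form a ring of eight atoms: N5, H5, O7, C8, C9, C4, C3 and C10. 56% into that stretch the energy stands at 86.1 kcal/mol; C9-C8 is 2.27 Å long (bond order 0.24), O7-H5 is 1.74 Å long (0.09), C9-C4 is 2.24 Å long (0.36), C10-C3 is 2.29 Å long (0.22), H5-N5 is 1.04 Å long (0.79). The point at 56% of that stretch is not the path's end: its energy stands 79.8 kcal/mol above the minimum at the product end of the path. The calculation gives a reaction energy of 6.3 kcal/mol in electronic energy between the minima at the two ends of the path at B3LYP-D3(BJ)/def2-SVP in the gas phase.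

How high is the climb? The climb comes out as a barrier of 86.1 kcal/mol in electronic energy above the complex of the two partners at B3LYP-D3(BJ)/def2-SVP in the gas phase. Beside it stands a barrier of 95.4 kcal/mol in electronic energy above the complex of the two partners at ωB97M-V/def2-TZVP//B3LYP-D3(BJ)/def2-SVP in the gas phase.

As to its position, the transition state lies at 56% of the stretch of the path in which the bonds change. Judged by how far the bond changes have come, the transition state is early. The path has a single stage.

Of the two breaking carbon-carbon bonds, C10-C3 reaches half of its change at 34% of the stretch of the path in which the bonds change, and C9-C4 reaches half of its change at 49% of that stretch. For the new carbon-carbon bond, C9-C8 reaches half of its change at 68% of that stretch. For the hydrogen passing from nitrogen to oxygen, H5-N5 reaches half of its change at 90% of that stretch, and O7-H5 reaches half of its change at 91% of that stretch. On the sequence as a whole, along the path C9-C4 changes before C9-C8, and along the path C10-C3 changes before H5-N5. Along the path H5-N5 and O7-H5 change together.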